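Here is the step on the board, so read it with me: `COC(OC)[C@@H:9]1[CH:2]=[CH:1][O:8]1>>COC(OC)/[CH:9]=[CH:2]\[CH:1]=[O:8]`. What has to break? O8-C9, the ring bond between the oxygen and the carbon that carries the dimethoxymethyl group. No bond forms between atoms that were unbonded, yet three others change: O8-C1 rises to a double bond, C2-C9 rises to a double bond, and C1-C2 drops to a single bond. The reactant has a four-membered ring, and the product is an open chain. As drawn, from left to right, this step is a four-electron ring opening of a 2H-oxete.

How high is the barrier? And when you say "the barrier", which number do you mean, given that one saddle point can be quoted in several ways? Let us fix our terms: unless something else is named, an energy here is an electronic energy at ωB97M-V/def2-TZVP on geometries from B3LYP-D3(BJ)/def2-SVP in the gas phase, and a barrier is counted from the reactant at its lowest located minimum. For this step, the calculation gives a 32.8 kcal/mol barrier in electronic energy above the reactant at its lowest located minimum at ωB97M-V/def2-TZVP//B3LYP-D3(BJ)/def2-SVP in the gas phase.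

Now walk through the kinds of energy, starting from that bare electronic value. Next comes a 31.0 kcal/mol barrier in electronic energy with zero-point energy above the reactant at its lowest located minimum at ωB97M-V/def2-TZVP//B3LYP-D3(BJ)/def2-SVP in the gas phase. What about enthalpy? The enthalpy of activation is the enthalpy of the saddle point minus that of the reactant, with zero-point energy, thermal energy and the pressure-volume term included in each. Here the step has a 31.1 kcal/mol barrier in enthalpy above the reactant at its lowest located minimum at ωB97M-V/def2-TZVP//B3LYP-D3(BJ)/def2-SVP in the gas phase. Then comes free energy, where you find a 30.8 kcal/mol barrier in free energy (harmonic, 1 atm) above the reactant at its lowest located minimum at ωB97M-V/def2-TZVP//B3LYP-D3(BJ)/def2-SVP in the gas phase. And if you treat the low modes another way? The same saddle point then shows a 31.0 kcal/mol barrier in free energy (low modes after Grimme, 1 atm) above the reactant at its lowest located minimum at ωB97M-V/def2-TZVP//B3LYP-D3(BJ)/def2-SVP in the gas phase. What does the standard state do? With that switch you get a 30.8 kcal/mol barrier in free energy (harmonic, 1 M) above the reactant at its lowest located minimum at ωB97M-V/def2-TZVP//B3LYP-D3(BJ)/def2-SVP in the gas phase. With the low modes handled the second way, you get a 31.0 kcal/mol barrier in free energy (low modes after Grimme, 1 M) above the reactant at its lowest located minimum at ωB97M-V/def2-TZVP//B3LYP-D3(BJ)/def2-SVP in the gas phase.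

Now hold the geometries still and change only the method behind the energy. With the saddle point and the minima on both sides kept as optimised at B3LYP-D3(BJ)/def2-SVP, the barrier in electronic energy above the reactant at its lowest located minimum in the gas phase comes to 29.7 kcal/mol at B3LYP-D3(BJ)/def2-SVP, 28.6 kcal/mol at B3LYP-D3(BJ)/6-31G(d), 28.4 kcal/mol at B3LYP-D3(BJ)/def2-TZVP and 32.8 kcal/mol at ωB97M-V/def2-TZVP. How do the two other settings stand against the level of those geometries? Set against B3LYP-D3(BJ)/def2-SVP, B3LYP-D3(BJ)/6-31G(d)//B3LYP-D3(BJ)/def2-SVP lowers the barrier, counted from the reactant at its lowest located minimum, by 1.1 kcal/mol, both in electronic energy in the gas phase. And set against B3LYP-D3(BJ)/def2-SVP, B3LYP-D3(BJ)/def2-TZVP//B3LYP-D3(BJ)/def2-SVP lowers the barrier, counted from the reactant at its lowest located minimum, by 1.3 kcal/mol, both in electronic energy in the gas phase.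

Last come the continuum solvents, with two models for each of two solvents. Going from the gas phase to a conductor-like polarizable continuum model of acetonitrile at B3LYP-D3(BJ)/def2-SVP, in electronic energy, lowers the barrier, counted from the reactant at its lowest located minimum, by 1.4 kcal/mol. Next, going from the gas phase to the SMD (solvation model based on density) continuum model of acetonitrile at B3LYP-D3(BJ)/def2-SVP, in electronic energy, lowers the barrier, counted from the reactant at its lowest located minimum, by 1.3 kcal/mol. Then, for the second solvent, going from the gas phase to a conductor-like polarizable continuum model of toluene at B3LYP-D3(BJ)/def2-SVP, in electronic energy, moves the barrier, counted from the reactant at its lowest located minimum, by 0.8 kcal/mol, which counts as about the same. Finally, going from the gas phase to the SMD (solvation model based on density) continuum model of toluene at B3LYP-D3(BJ)/def2-SVP, in electronic energy, moves the barrier, counted from the reactant at its lowest located minimum, by 0.6 kcal/mol, which counts as about the same.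

Where does all this end up? The step has a -26.2 kcal/mol reaction energy in electronic energy between the minima at the two ends of the path at B3LYP-D3(BJ)/def2-SVP in the gas phase. The same step has a -21.9 kcal/mol reaction energy in electronic energy between the minima at the two ends of the path at ωB97M-V/def2-TZVP//B3LYP-D3(BJ)/def2-SVP in the gas phase.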